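The question: how high is the barrier of this rearrangement, and how far does the number differ from one level of theory to the next?

The step as drawn is `O=[S@:2](c1ccccc1F)[O:8][CH2:4][CH:3]=[CH2:6]>>O=[S@@:2](c1ccccc1F)([CH2:6][CH:3]=[CH2:4])=[O:8]`. S2 carries a doubly bonded oxygen, a benzene ring with fluorine beside the point of attachment, and O8. O8 stands on the methylene carbon C4. Next to C4 sits C3, which is doubly bonded to the terminal methylene carbon C6. The step drawn here, read from left to right, is a [2,3] rearrangement of an allyl sulfinate to an allyl sulfone.

Reading the two sides against each other, C6-S2 forms and C4-O8 breaks, so the allyl unit ends up on sulfur through its other end. C6-C3 drops to a single bond, C3-C4 rises to a double bond, and O8-S2 rises to a double bond. At the saddle point the reacting atoms form a ring of five atoms.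

That saddle point and the minima on both sides were optimised at B3LYP-D3(BJ)/def2-SVP in the gas phase. Every other level is a single point on those structures. Two questions are open: what barrier does each level give, and what reaction energy?

Energies are given in electronic energy at B3LYP-D3(BJ)/def2-SVP in the gas phase, unless something else is named, and a barrier is counted from the reactant at its lowest located minimum. The calculation places the step at a barrier of 36.4 kcal/mol above the reactant at its lowest located minimum, in electronic energy at B3LYP-D3(BJ)/def2-SVP in the gas phase. For the overall change it finds a 4.4 kcal/mol reaction energy between the reactant and the product, each at its lowest located minimum, in electronic energy at B3LYP-D3(BJ)/def2-SVP in the gas phase.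

The next level to take is PBE0-D3(BJ)/def2-TZVP. Its single points give the step a barrier of 31.2 kcal/mol above the reactant at its lowest located minimum, in electronic energy at PBE0-D3(BJ)/def2-TZVP//B3LYP-D3(BJ)/def2-SVP in the gas phase. From B3LYP-D3(BJ)/def2-SVP to PBE0-D3(BJ)/def2-TZVP//B3LYP-D3(BJ)/def2-SVP the barrier, counted from the reactant at its lowest located minimum, falls by 5.2 kcal/mol; both barriers are in electronic energy in the gas phase. The overall change there comes out as a -13.6 kcal/mol reaction energy between the reactant and the product, each at its lowest located minimum, in electronic energy at PBE0-D3(BJ)/def2-TZVP//B3LYP-D3(BJ)/def2-SVP in the gas phase.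

The remaining level is ωB97X-D/6-311+G(d,p). On the same structures the step has a barrier of 39.5 kcal/mol above the reactant at its lowest located minimum, in electronic energy at ωB97X-D/6-311+G(d,p)//B3LYP-D3(BJ)/def2-SVP in the gas phase. From B3LYP-D3(BJ)/def2-SVP to ωB97X-D/6-311+G(d,p)//B3LYP-D3(BJ)/def2-SVP the barrier, counted from the reactant at its lowest located minimum, rises by 3.1 kcal/mol; both barriers are in electronic energy in the gas phase. For the overall change, these single points yield a -1.3 kcal/mol reaction energy between the reactant and the product, each at its lowest located minimum, in electronic energy at ωB97X-D/6-311+G(d,p)//B3LYP-D3(BJ)/def2-SVP in the gas phase. Outside that comparison, ωB97M-V/def2-TZVP, which benchmarks usually find more accurate, gives this step a barrier of 37.0 kcal/mol and a reaction energy of -10.2 kcal/mol on the same geometries.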